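`C[O:7][CH:2](N)[CH:5](C)[NH:6]O>>C[O:7][CH:5](C)[CH:2](N)[NH:6]O`

Drawn is a short chain of two neighbouring carbons: one holds a methoxy group and an amino group, the other a methyl group and a hydroxylamino group. The methoxy oxygen and the hydroxylamino nitrogen trade carbons: C2-N6 and C5-O7 form, C2-O7 and C5-N6 break. Which of these four has come furthest at the transition state: is it the bond between the methoxy oxygen and the carbon that bears the amino group?

The Wiberg bond orders (IAO basis, at B3LYP-D3(BJ)/def2-SVP) of the bonds that change, each at the reactant end of the path, at the transition state and at the product end: C2-N6 0.03, 0.27, 0.96; C5-O7 0.03, 0.30, 0.96; C2-O7 0.92, 0.13, 0.03; C5-N6 1.00, 0.39, 0.02.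

C2-O7 joins the methoxy oxygen to the amino-bearing carbon, and C2-N6 is the new bond of that same carbon to the hydroxylamino nitrogen. In the calculation, of the bonds that form or break, C2-O7, which breaks, has come furthest at the transition state, 89% of its change in bond order, and C2-N6, which forms, least, 26%.

C5 is the carbon with the methyl group, and both exchanging atoms touch it in the four-membered ring of reacting atoms. The transition state has a single imaginary frequency of 699i cm-1; of the stretching of the four forming and breaking bonds in that mode C5-O7 and C5-N6 make up the largest shares, 42% and 37%.

Again reactant end, transition state, product end of the path: the labelled atoms' IAO charges, at B3LYP-D3(BJ)/def2-SVP, in e: C2 0.16, 0.14, 0.09; O7 -0.41, -0.62, -0.40; C5 0.00, 0.08, 0.11; N6 -0.25, -0.36, -0.27.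

O7 is the oxygen of the methoxy group, with its methyl carbon attached throughout. By the computed charges, O7 is more negative at the transition state than at either end of the path: by 0.21 e than at the reactant end, by 0.22 e than at the product end.

Summed without regard to sign, the charge on the labelled atoms is larger at the transition state than at either end of the path.

The Wiberg orders of an atom's own changing bonds, summed at the reactant end of the path, then at the transition state, then at the product end: O7 (C5-O7 and C2-O7): 0.95, 0.43, 0.99, with its lowest value at the transition state.

Where a labelled atom with two or more changing bonds is more negative at the transition state than at either end of the path, the sum of these bonds' orders is lowest at the transition state, by 0.10 or more against both ends, in 95 of every 100 such atoms in the steps computed for this set as this one was, neither lowest nor highest by that much in 5, and highest in 0; O7 belongs to the 95 with the lowest sum at the transition state.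

For this exchange of O7 and N6 between the two carbons the calculation finds a 91.6 kcal/mol barrier in electronic energy above the minimum at the reactant end of the path at ωB97M-V/def2-TZVP//B3LYP-D3(BJ)/def2-SVP in the gas phase.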